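Start with the groups on the reacting atoms, as drawn in `C[C:6]#[N+:2][CH2-:7].C[C:9](C1CC1)=[CH2:5]>>C[C:6]1=[N:2][CH2:7][C@@:9](C)(C2CC2)[CH2:5]1`. As drawn, from left to right, this step is a 1,3-dipolar cycloaddition of a nitrile ylide to an alkene. In the nitrile ylide, C6 carries a methyl group and is triply bonded to the positively charged N2. N2 also holds C7, a methylene end with the formal negative charge. In the alkene, C5 is a methylene end that carries only hydrogens, while C9, at the other end of the double bond, carries a methyl group and a cyclopropyl ring. Two bonds form. C6-C5 joins the methyl-bearing carbon of the ylide to the methylene end of the alkene, and C7-C9 joins the methylene end of the ylide to the substituted alkene carbon. C5-C9 drops to a single bond, and the triple bond between C6 and N2 becomes a double bond. The product is a five-membered ring of C6, N2, C7, C9 and C5 with no formal charges. C5 and C7 are now ring methylene carbons, C6 bears its methyl group and the double bond to N2, and C9 is a stereocentre with four carbon neighbours, drawn with one definite configuration. Both barriers count from the separated molecules, at B3LYP-D3(BJ)/def2-SVP, with geometries and harmonic frequencies of that level, as ideal gases at 298.15 K and 1 atm each; in this class two molecules meet at the saddle point. A free energy of activation holds more than the electronic barrier: the changes in zero-point energy and thermal enthalpy, and the entropy change times minus the temperature. For this step the calculation gives 6.1 kcal/mol in electronic energy and 18.9 kcal/mol in free energy: its correction is +12.8 kcal/mol. At the saddle point the two partners travel and tumble as one body; the free motion that is lost shows in the entropy term, +12.3 kcal/mol by itself. 111 of this class's steps give a median correction of +13.1 kcal/mol; their middle four fifths span +12.6 kcal/mol to +13.8 kcal/mol; the step told here lies inside that range. An estimate for a further step of the class: its electronic barrier and 13.1 kcal/mol on top, give or take 0.7 kcal/mol; at least four counted steps in five bear that out. For this step the sum is 19.2 kcal/mol, the computed barrier 18.9 kcal/mol: a gap of 0.3 kcal/mol, inside the margin.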